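Student: Which bonds have to be made and broken in `C[C@H:3](C1CCC1)[OH:6].C[N:7]=[CH2:1]>>C[C:3](C1CCC1)=[O:6].C[NH:7][CH3:1]`, and what sits at the reacting atoms?

Tutor: The bonds to make are H3-C1 and H6-N7, and the bonds to break are H3-C3 and O6-H6. The step drawn here, read from left to right, is an uncatalysed transfer of two hydrogens from an alcohol to an imine. On the left stand the alcohol `C[C@@H:3]([OH:6])C1CCC1` and the imine `[CH2:1]=[N:7]C`. On the right stand the ketone `C[C:3](=[O:6])C1CCC1` and the amine `C[NH:7][CH3:1]`. The alcohol carries a four-membered carbon ring. C3 bears a methyl group, that ring, O6 and H3, and it is a stereocentre as drawn. O6 is the hydroxyl oxygen and bears H6. In the imine, C1 is a methylene carbon double-bonded to N7, and N7 bears a methyl group. H3 passes from carbon to carbon, and H6 passes from oxygen to nitrogen. In the ketone, C3-O6 rises to a double bond, O6 has C3 as its only partner, and C3 is no longer a stereocentre. In the amine, C1-N7 drops to a single bond, C1 has become a methyl group, and N7 bears the former H6 and two methyl groups. One set of geometries, optimised at B3LYP-D3(BJ)/def2-SVP, serves both levels; all energies are electronic energies in the gas phase; by reaction energy is meant the difference between the separate, relaxed molecules of the two sides. At M06-2X/def2-TZVP this step's reaction energy is -10.4 kcal/mol; at ωB97M-V/def2-TZVP it is -11.5 kcal/mol: the reaction energy shifts by -1.1 kcal/mol. Among the 168 steps counted for this class, the shift has a median of -1.2 kcal/mol, eight of ten from -1.6 kcal/mol to -0.9 kcal/mol; this step, one of those counted, lies inside that span. Given a further step of the class, its reaction energy at M06-2X/def2-TZVP less 1.2 kcal/mol stands for the one at ωB97M-V/def2-TZVP, give or take 0.4 kcal/mol, as far as that span reaches from the median; what the margin covers is the shift's spread among the counted steps, not the error of either level. This step by the rule: -10.4 kcal/mol less 1.2 kcal/mol comes to -11.6 kcal/mol, where ωB97M-V/def2-TZVP gives -11.5 kcal/mol; the two values lie 0.1 kcal/mol apart, inside the margin.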